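Start with what hangs on the reacting atoms in `C[O:2][N:1](C)[C:5](C)=[C:7]=O`. N1 carries a methyl group, the methoxy oxygen O2 and the carbon C5. C5 bears a methyl group of its own and is doubly bonded to C7, the middle carbon of a ketene unit, which ends in an oxygen. In the product `C[O:2][C:7](=O)/[C:5](C)=[N:1]/C` the methoxy group sits on C7, which has become an ester carbon, and N1 is an imine nitrogen. Reading one drawing against the other: O2-C7 forms, N1-O2 breaks, C5-C7 drops to a single bond and N1-C5 rises to a double bond. The four reacting atoms N1, O2, C7 and C5 make up a ring of four atoms at the transition state. The methoxy group simply moves from nitrogen to the ketene carbon, two atoms along.

What would one expect from the drawings alone? The forecaster reasoned that the tight four-membered arrangement would push the barrier up. It reasoned that an electrophilic ketene carbon, a weak nitrogen-oxygen bond and a push from the nitrogen lone pair would pull it down again, and it expected a middling height from weighing these. The forecaster thought that the attack of the oxygen lone pair on C7 should be the easy part, so that O2-C7 would change before N1-O2. The forecaster judged that a forming bond already advanced and a breaking bond partly stretched should put the transition state in the centre of the path. It expected one unbroken descent beyond the top, so that the path would run in one stage.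

Now to the computed path, with two conventions settled beforehand. For the energies, the level is B3LYP-D3(BJ)/def2-SVP in the gas phase and the energies are given in electronic energy, unless something else is named; a barrier is counted from the minimum at the reactant end of the path. For the bonds, bond orders are Wiberg bond orders in the IAO basis.

The place to look on the way up is the gap between the methoxy oxygen and the ketene carbon, set against the bond that still ties this oxygen to nitrogen: at 25% of the stretch of the path in which the bonds change the electronic energy at B3LYP-D3(BJ)/def2-SVP in the gas phase is 22.6 kcal/mol above the minimum at the reactant end of the path, with O2-C7 at 1.99 Å (bond order 0.24), N1-O2 at 1.65 Å (0.81).

How high is the top? The path passes over a 27.5 kcal/mol barrier in electronic energy above the minimum at the reactant end of the path at B3LYP-D3(BJ)/def2-SVP in the gas phase. A single-point energy on the same geometries yields a 33.0 kcal/mol barrier in electronic energy above the minimum at the reactant end of the path at ωB97M-V/def2-TZVP//B3LYP-D3(BJ)/def2-SVP in the gas phase. On the height, the blind forecast of 28.0 kcal/mol for the barrier in electronic energy above the minimum at the reactant end of the path at B3LYP-D3(BJ)/def2-SVP in the gas phase was 0.5 kcal/mol too high, which counts as a hit.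

Where on the path does that top sit? In the calculation, the transition state lies at 41% of the stretch of the path in which the bonds change. The blind forecast that the transition state would be central does not hold: judged by how far the bond changes have come, the transition state is early.

Do the two bonds to O2 change one after the other? Seen from the top of the path, at the transition state, N1-O2 and O2-C7 are about equally far along. Concerning the sequence, the blind forecast that O2-C7 would change before N1-O2 along the path stays open: the calculation does not settle it.

What remains is the product end, where the thing to check is whether the methoxy oxygen has settled on C7 and let go of N1: at 97% of the stretch of the path in which the bonds change the electronic energy at B3LYP-D3(BJ)/def2-SVP in the gas phase is 18.5 kcal/mol below the minimum at the reactant end of the path, with O2-C7 at 1.39 Å (bond order 0.99), N1-O2 at 2.25 Å (0.01).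

As to the profile from one end to the other, the blind forecast that the path would run in one stage holds: the path has a single stage.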